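How high is the barrier for this step, and how far have the bonds changed at the saddle point?

Let us begin with the structures as drawn: `COc1ccc(/C=C2\c3cc(OC)c(OC)c(OC)c3CC[C@@H]2[OH:5])cc1C.CC(C)[C:1](=O)[n+:2]1ccc(N2CCCC2)cc1.CC(C)[C:4](=O)[O-:9]>>COc1ccc(/C=C2\c3cc(OC)c(OC)c(OC)c3CC[C@@H]2[O:5][C:1](=O)C(C)C)cc1C.CC(C)[C:4](=O)[OH:9].c1c[n:2]ccc1N1CCCC1`. On the left, O5 is the hydroxyl oxygen of the substrate and H5 is its hydrogen. C1 is the carbonyl carbon of the isobutyryl pyrrolidinopyridinium, bonded to the positively charged ring nitrogen N2. The isobutyrate carries its negative charge on O9. On the right, O5 is bonded to C1, the former H5 is bonded to O9, and N2 is uncharged. So O5-C1 and H5-O9 form, while C1-N2 and O5-H5 break. As drawn, the step is an acyl transfer from an acyl pyridinium ion to an alcohol, with a carboxylate taking the proton.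

Before any number, let us hear a forecast. The forecaster had the structures, the changing bonds, the method and what was asked, and no number. The forecaster pictured the reactants in the gas phase as a tightly bound ion pair. It reasoned that this pairing would stabilise them strongly. The forecaster thought the pyrrolidino group would make the acyl group less electrophilic and the leaving group poorer. It expected the branched isobutyryl group and the secondary carbinol centre to add some cost at C1. The forecaster judged that these factors would lift the barrier somewhat. It argued that the strongly basic carboxylate would compensate in the gas phase.

The forecaster pictured a transition state like a tetrahedral adduct being formed. It reasoned that O5 could bond well to C1 only once it had lost much of its proton. It expected the new O5-C1 bond to be advanced but long. The forecaster thought a bare carboxylate would be a strong base in the gas phase, so the proton should be in flight. It expected O5-H5 to be stretched well beyond a normal hydroxyl bond.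

Now to the calculation. Geometries and energies were computed with OrbMol v2, which is a neural network potential. The potential approximates ωB97M-V with def2-TZVPD. A small network taught on like steps at the potential's target DFT level corrected each electronic energy. The zero is the reactant-side minimum, with gas-phase electronic energy; at the reactant end the molecules lie together as a single complex. Between the two sides stands a -4.1 kcal/mol reaction energy between the two end minima, with the products still together as one complex. For the step itself the calculation finds a 19.8 kcal/mol barrier. The blind forecast of 12.0 kcal/mol for the barrier turned out 7.8 kcal/mol too low. Only one starting conformer and arrangement of the partners was followed.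

Now, what do the bonds look like at the transition state? GFN2-xTB gave the bond orders, of Wiberg's kind. Take the bond between the carbonyl carbon and the ring nitrogen. The reactant has C1-N2 of length 1.46 Å at the path's start. The transition state has C1-N2 measuring 1.54 Å at the transition state, with a bond order of 0.82 for C1-N2.

Turn next to the carboxylate. The transition state has an H5-O9 separation of 1.31 Å at the saddle point, with a bond order of 0.30 for H5-O9. The neighbouring bond in that group shows a bond order of 1.35 for C4-O9. The product has H5-O9 at 0.98 Å at the path's end.

Then comes the new bond at the carbonyl carbon. The product has O5-C1 of length 1.35 Å at the product end. The transition state shows a bond order of 0.36 for O5-C1 at the saddle point and O5-C1 measuring 1.93 Å at the saddle. The forecast of 1.72 Å for O5-C1 proved 0.21 Å too short.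

That leaves the hydroxyl group. The reactant has an O5-H5 length of 1.01 Å at the reactant end of the path. The transition state shows a bond order of 0.53 for O5-H5 at the saddle and O5-H5 measuring 1.12 Å at the saddle. The guess of 1.18 Å for O5-H5 turned out 0.06 Å too long. Electronic energies hold no zero-point energy, while a hydrogen moves in this step. The path ends with the pyridine off the carbon, and a shallow adduct in between cannot be ruled out at the reference level.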